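Every atom keeps its bonding partners from start to end, and each molecule is drawn the same way on both sides of the step. Here are the pair: `C1CN(c2cnccn2)CC[N:5]1c1[c:4](ccc(C(C)C)c1)[NH:3][C:2](=[O:6])[c:7]1c(nc(Br)s1)C`, compound P, and `c1ccc(N2CCN([CH2:8][C:13](=[O:11])[NH:9][c:10]3c(Br)cccc3)CC2)cc1`, compound Q. A neural network potential named OrbMol v2 supplied both energies and geometries. At the moving part the drawings share a set of atoms: a carbonyl carbon with its oxygen, attached to a nitrogen that holds a hydrogen and an aromatic ring. In each the step is a turn around the bond from carbon to nitrogen in an N-aryl amide. The differences begin one bond out. On the carbonyl side, C2 of compound P is bonded to C7, a thiazole ring carbon, and that ring also carries a methyl group and a bromine. C13 of compound Q is bonded to C8 instead, a methylene leading to a piperazine nitrogen. On the nitrogen side, the ring carbon next to C4 holds N5, a piperazine nitrogen, with an isopropyl group across the ring from C4. In compound Q, the ring carbon next to C10 holds a bromine.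

Compound P first. C4 and H3 of compound P trade places: C4 is on the side of O6 at the start, H3 at the end. C2-N3 of compound P reads 1.44 Å in the transition state, against 1.36 Å at the start and 1.37 Å at the end. H3···N5 of compound P is 2.2 Å at the start, 2.2 Å in the transition structure and 3.3 Å at the end. C7-C2 of compound P turns as well on the way, and the group joined through N3-C4 of compound P turns as well. Counting starts at the first minimum, in gas-phase electronic energy. The step costs a barrier of 12.2 kcal/mol for compound P. Each barrier comes from one starting conformer only. The step of compound P ends 3.8 kcal/mol above its start. The potential was built to copy ωB97M-V in def2-TZVPD.

On to compound Q, with a bromine where compound P has N5 and a methylene on the amide carbon. The side of O11 of compound Q is held by C10 at the start and by H9 at the end. C13-N9 of compound Q moves from 1.37 Å through 1.45 Å in the transition structure to 1.38 Å. C13-C8 of compound Q turns as well on the way, and a turn about N9-C10 of compound Q comes with the motion. Getting over the top takes a 17.2 kcal/mol barrier for compound Q. The end of compound Q lies 2.6 kcal/mol above the start. One saddle point was found in each molecule, and more may exist. Now the pair side by side, barrier against barrier. Compound Q has the higher barrier, 5.0 kcal/mol above that of compound P. Keep both drawings in view here: C7 is a thiazole ring carbon, C8 is a methylene, and the aromatic rings on the nitrogens carry different neighbours. These are different molecules, so a gap in barrier need not come from the axis alone.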